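On seeing the structures, the forecaster thought of a proton changing its oxygen inside one molecule. The reactant `C1O[C:2](=[O:4])[C@H]1[OH:9]` is a four-membered ring that contains an ester group, and the ring carbon next to C2 carries a hydroxyl group. In that hydroxyl group O9 bears H9. On the other side of the arrow stands `C1[O+]=[C:2]([OH:4])[C@H]1[O-:9]`, in which the former H9 sits on O4, O9 is drawn with a negative formal charge and the ring oxygen with a positive one. O4-H9 forms and O9-H9 breaks. The ring atoms stay bonded as they were.

What would such a transfer cost? The forecaster reasoned that the product separates charge with no surroundings to steady it. It reasoned that the two charged sites would be fixed close to each other on the small ring. The product should therefore lie high above the neutral reactant, so the forecaster expected a demanding climb. It argued that the cost of making the charges would be paid almost wholly at the saddle point, and that the bent route of the hydrogen would add to the bill.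

Where on the path would the saddle point lie? The forecaster concluded that a step so costly should have a late transition state, one that would look like the product. The hydrogen was expected to be mostly bound to O4 there. The forming bond should thus be close to its final length, while the breaking bond was expected to be clearly stretched yet still a contact that ties the hydrogen to O9.

Now to the calculation, geometry first. How long is the new bond when the top of the path is reached? The optimised saddle point has O4-H9 measuring 1.01 Å at the transition state, and the same bond ends as O4-H9 measuring 0.98 Å at the product end of the path. On this length, the blind forecast of 1.12 Å for O4-H9 at the transition state came out 0.11 Å too long, which counts as a hit.

How long is the old bond at the same point? It starts out as O9-H9 measuring 0.97 Å at the reactant end of the path. At the top of the path the structure shows O9-H9 measuring 2.11 Å at the transition state. The forecast of 1.32 Å for O9-H9 came out 0.79 Å too short.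

Which motion carries the molecule over the top? The saddle point has a single imaginary frequency of 118i cm-1. Within that mode, O9-H9 makes up 99% of the stretching of the two forming and breaking bonds in the imaginary mode, and O4-H9 makes up 1% of the stretching of the two forming and breaking bonds in the imaginary mode.

How far have the bonds come in electronic terms? A convention is needed for this question: charges are IAO charges and bond orders are Wiberg bond orders in the IAO basis, at B3LYP-D3(BJ)/def2-SVP. The analysis finds O4-H9 with a bond order of 0.73 at the transition state and O9-H9 with a bond order of 0.08. The neighbouring carbonyl bond takes part too, as C2-O4 with a bond order of 1.33. Counted as progress, O4-H9 has covered 92% of the way to its product bond order, and O9-H9 has covered 93% of the way to its product bond order. As to where the saddle point lies, the blind forecast that the transition state would be late holds: the transition state is late.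

What do the charges on the atoms of the transfer do? For the oxygen that gives up the hydrogen, the analysis assigns -0.51 e on O9 at the reactant end of the path and -0.67 e on O9 at the transition state. The oxygen that receives it carries -0.40 e on O4 at the reactant end of the path and -0.36 e on O4 at the transition state. The hydrogen itself has 0.36 e on H9 at the reactant end of the path and 0.39 e on H9 at the transition state.

How high, finally, is the climb? For the energies, barriers are counted from the minimum at the reactant end of the path; unless something else is named they are given in electronic energy, in the gas phase, at ωB97M-V/def2-TZVP//B3LYP-D3(BJ)/def2-SVP. The two ends of the path are separated by a reaction energy in electronic energy between the minima at the two ends of the path at ωB97M-V/def2-TZVP//B3LYP-D3(BJ)/def2-SVP in the gas phase that comes to 55.8 kcal/mol. The step itself comes with a barrier of 56.3 kcal/mol in electronic energy above the minimum at the reactant end of the path at ωB97M-V/def2-TZVP//B3LYP-D3(BJ)/def2-SVP in the gas phase. Against that figure, the blind forecast of 40.0 kcal/mol for the barrier in electronic energy above the minimum at the reactant end of the path at ωB97M-V/def2-TZVP//B3LYP-D3(BJ)/def2-SVP in the gas phase came out 16.3 kcal/mol too low.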